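How high is the barrier of the step `CC/[CH:4]=[N+:9](/C)[O-:7].c1cncc([C:8]#[CH:5])c1>>CC[C@@H:4]1[N:9](C)[O:7][CH:5]=[C:8]1c1cccnc1`, and how far does that number differ from one level of theory to the next?

Two bonds have to form, C4-C8 and O7-C5. C4 carries the ethyl group and is double-bonded to N9, which holds the positive charge and a methyl group. O7 is the negatively charged oxygen on N9. In the other molecule, C8 is the alkyne carbon that bears the pyridine ring, and C5 is the terminal alkyne carbon with its hydrogen. C4 thus becomes joined to C8, and O7 to C5. C4-N9 drops to a single bond, and C8-C5 drops to a double bond. The product holds a ring running through C4, N9, O7, C5 and C8. As drawn, from left to right, this step is a 1,3-dipolar cycloaddition of a nitrone to an alkyne.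

At the saddle point the reacting atoms form a ring of five atoms. That saddle point and the minima on both sides were optimised at B3LYP-D3(BJ)/def2-SVP. The levels ωB97M-V/def2-TZVP and ωB97X-D/def2-TZVP are single points on those same geometries. Which way does the barrier shift at each of these two levels, and by how much? How high does it stand at each level, and what does the reaction energy come to?

Here the level is B3LYP-D3(BJ)/def2-SVP in the gas phase, energies are told in electronic energy and a barrier is measured from the separated molecules, save where something else is named. Take the two single-point levels in turn. Going from B3LYP-D3(BJ)/def2-SVP to ωB97M-V/def2-TZVP//B3LYP-D3(BJ)/def2-SVP, in electronic energy in the gas phase, raises the barrier, counted from the separated molecules, by 4.8 kcal/mol. Next, going from B3LYP-D3(BJ)/def2-SVP to ωB97X-D/def2-TZVP//B3LYP-D3(BJ)/def2-SVP, in electronic energy in the gas phase, raises the barrier, counted from the separated molecules, by 6.9 kcal/mol.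

Now the barriers themselves, in the same order, beginning at the level of the geometries. The step has a barrier of 9.0 kcal/mol at B3LYP-D3(BJ)/def2-SVP in the gas phase, in electronic energy, above the separated molecules. The first single point yields a barrier of 13.8 kcal/mol at ωB97M-V/def2-TZVP//B3LYP-D3(BJ)/def2-SVP in the gas phase, in electronic energy, above the separated molecules. The second single point yields a barrier of 15.9 kcal/mol at ωB97X-D/def2-TZVP//B3LYP-D3(BJ)/def2-SVP in the gas phase, in electronic energy, above the separated molecules.

What remains is the energy of the whole step, from the two starting molecules to the ring product. Here the step has a reaction energy of -49.8 kcal/mol at B3LYP-D3(BJ)/def2-SVP in the gas phase, in electronic energy, between the separate, relaxed molecules of the two sides. The first single point yields a reaction energy of -49.4 kcal/mol at ωB97M-V/def2-TZVP//B3LYP-D3(BJ)/def2-SVP in the gas phase, in electronic energy, between the separate, relaxed molecules of the two sides. The second single point yields a reaction energy of -47.8 kcal/mol at ωB97X-D/def2-TZVP//B3LYP-D3(BJ)/def2-SVP in the gas phase, in electronic energy, between the separate, relaxed molecules of the two sides.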